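Before any energy is trusted, what do the drawn structures say? In the reactant `N/C=[C:4](/O)[N:7](N)[C-:6]=[NH2+]` the carbon C4 carries a hydroxyl group, is double-bonded to a carbon that bears an amino group, and is singly bonded to N7. N7 in turn holds an amino group of its own and the carbon C6. C6 is drawn with a negative formal charge and is double-bonded to a positively charged nitrogen with two hydrogens. In the product `N/C=[C:4](O)\[C:6](N)=[N:7]\N` the hydroxyl-bearing C4 sits on C6, C6 has a plain amino group, and C6 is double-bonded to N7, which keeps its amino group.

Which bonds have to change for that? C6-C4 forms. C4-N7 breaks. C4 thus migrates from N7 to the neighbouring C6, and at the saddle point the three reacting atoms C4, C6 and N7 form a ring of three atoms.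

How high is the climb, and from where is it counted? The convention comes at this point: barriers are counted from the minimum at the reactant end of the path; unless something else is named they are given in electronic energy, in the gas phase, at B3LYP-D3(BJ)/def2-SVP. For this migration the calculation gives a 40.9 kcal/mol barrier in electronic energy above the minimum at the reactant end of the path at B3LYP-D3(BJ)/def2-SVP in the gas phase. And where does the path end? The calculation gives a reaction energy of -27.3 kcal/mol in electronic energy between the minima at the two ends of the path at B3LYP-D3(BJ)/def2-SVP in the gas phase.

A sceptic asks next how far that number belongs to the molecule and how far to the method. What happens when the same functional is taken without its dispersion term? The calculation then gives a 41.9 kcal/mol barrier in electronic energy above the minimum at the reactant end of the path at B3LYP/def2-SVP//B3LYP-D3(BJ)/def2-SVP in the gas phase.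

What does another functional with another basis set return? The calculation gives a 38.9 kcal/mol barrier in electronic energy above the minimum at the reactant end of the path at M06-2X/def2-TZVP//B3LYP-D3(BJ)/def2-SVP in the gas phase. Against the geometry's own level, going from B3LYP-D3(BJ)/def2-SVP to M06-2X/def2-TZVP//B3LYP-D3(BJ)/def2-SVP, in electronic energy in the gas phase, lowers the barrier, counted from the minimum at the reactant end of the path, by 2.0 kcal/mol. The end of the path comes with a reaction energy of -28.4 kcal/mol in electronic energy between the minima at the two ends of the path at M06-2X/def2-TZVP//B3LYP-D3(BJ)/def2-SVP in the gas phase.

And the third functional, in that same basis set? The calculation gives a 41.3 kcal/mol barrier in electronic energy above the minimum at the reactant end of the path at ωB97M-V/def2-TZVP//B3LYP-D3(BJ)/def2-SVP in the gas phase, and beside it stands a reaction energy of -27.6 kcal/mol in electronic energy between the minima at the two ends of the path at ωB97M-V/def2-TZVP//B3LYP-D3(BJ)/def2-SVP in the gas phase. As for the shift, going from B3LYP-D3(BJ)/def2-SVP to ωB97M-V/def2-TZVP//B3LYP-D3(BJ)/def2-SVP, in electronic energy in the gas phase, moves the barrier, counted from the minimum at the reactant end of the path, by 0.4 kcal/mol, which counts as about the same.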